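Let us start at the board with what the forecaster has in front of it: the structures, the bonds that change, the level and the medium. It has no energy, no length and no charge, and we keep that in mind as we follow it.

Here is the step as drawn: `[CH:6]#[N+:8][NH-:3].O=[N+]([O-])c1ccc([C:4]#[CH:2])cc1>>O=[N+]([O-])c1ccc(-[c:4]2[nH:3][n:8][cH:6][cH:2]2)cc1`.

The step drawn here, read from left to right, is a 1,3-dipolar cycloaddition of a nitrile imine to an alkyne.

Partner A is `[CH:6]#[N+:8][NH-:3]`, which bears N3, C6 and N8, and partner B is `[CH:2]#[C:4]c1ccc([N+](=O)[O-])cc1`, which bears C2 and C4.

We read the drawing slowly. C6 and N3 are the two ends of partner A, joined through N8. N8 carries a formal positive charge and N3 a formal negative one. C2 and C4 are the two alkyne carbons of partner B. C4 bears the aryl ring with its nitro group in the para position, and C2 bears hydrogen. Two new bonds must form, C6-C2 and N3-C4, and the product holds a ring of five atoms.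

Now we follow the forecaster's reasoning. The forecaster reasoned that the highest filled orbital of partner A would carry its largest lobe on C6. The forecaster judged C2 to be the more electrophilic alkyne carbon, and it reasoned that C6 would bond there. N3 would then reach C4 through a weaker orbital match, so the forecaster expected a longer, lagging partial bond. At the saddle point C6-C2 should be short, while N3-C4 should stay clearly longer. The forecaster argued that two new sigma bonds and a new ring would release a great deal of energy, and it concluded that the transition state should come early. The forecaster reasoned that the nitro group would lower the empty orbital of the alkyne, and it expected that to bring the barrier down somewhat.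

Now we open the calculation. The path runs in one stage.

We take the forming contacts one at a time. The optimised transition state has C6-C2 at 2.27 Å at the transition state.

The forecast of 2.20 Å for C6-C2 was 0.07 Å too short, which counts as a hit.

Across the ring, the calculation has N3-C4 at 2.55 Å.

The forecast of 2.50 Å for N3-C4 was 0.05 Å too short, which counts as a hit.

The path ends with C6-C2 at 1.41 Å at the product end of the path and N3-C4 at 1.37 Å.

We need a yardstick now: the bond orders are of Wiberg's kind, in the IAO basis and the charges are IAO charges, at B3LYP-D3(BJ)/def2-SVP. How far have the forming bonds come? The saddle point carries a C6-C2 bond order of 0.25 at the transition state and an N3-C4 bond order of 0.15. The old frame there stands with an N8-N3 bond order of 1.52, a C6-N8 bond order of 2.13 and a C2-C4 bond order of 2.58. As a share of the whole change, C6-C2 stands at 18% of its change in bond order, and N3-C4 stands at 12% of its change in bond order. The two forming bonds have made 15% of their change in bond order on average.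

The blind forecast that the transition state would be early holds: this is an early transition state.

Let us write the frontier orbitals on the board next. The gap from the HOMO of partner B to the LUMO of partner A at B3LYP-D3(BJ)/def2-SVP, 6.6 eV, is larger than the gap from the HOMO of partner A to the LUMO of partner B at B3LYP-D3(BJ)/def2-SVP, 3.7 eV. As for the electrons themselves, partner A has given up 0.08 e of charge at the transition state, and partner B has taken up 0.08 e of charge at the transition state.

Now for the energies. Unless something else is named, an energy here is an electronic energy at M06-2X/def2-TZVP on geometries from B3LYP-D3(BJ)/def2-SVP in the gas phase, and a barrier is counted from the complex of the two partners.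

The partners pay to change shape, and the electronic distortion energy of partner B at B3LYP-D3(BJ)/def2-SVP in the gas phase, 5.2 kcal/mol, is smaller than that of partner A, 8.6 kcal/mol. Once they are bent, the calculation gives an electronic interaction energy of -9.9 kcal/mol between the two distorted partners at the transition state at B3LYP-D3(BJ)/def2-SVP in the gas phase.

Over the whole step we write down a reaction energy of -104.9 kcal/mol in electronic energy between the minima at the two ends of the path at M06-2X/def2-TZVP//B3LYP-D3(BJ)/def2-SVP in the gas phase.

The climb itself is a barrier of 12.2 kcal/mol in electronic energy above the complex of the two partners at M06-2X/def2-TZVP//B3LYP-D3(BJ)/def2-SVP in the gas phase.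

The blind forecast of 12.0 kcal/mol for the barrier in electronic energy above the complex of the two partners at M06-2X/def2-TZVP//B3LYP-D3(BJ)/def2-SVP in the gas phase was 0.2 kcal/mol too low, which counts as a hit.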